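Which bonds have to be made and broken in `C[CH:3]=O.C/[C:2](N)=[C:1](\C)N>>C[C:3](=O)[C:2](C)(N)[CH:1](C)N`, and where does its barrier stand among steps like it?

C2-C3 and C1-H3 have to be made, C3-H3 has to be broken, and C1-C2 drops to a single bond. A carbon-carbon bond forms, a carbon-hydrogen bond forms, a carbon-hydrogen bond breaks and a carbon-carbon double bond becomes a single bond: this pattern the step shares with the other members of its class, steps that start from two molecules, all from a public data set, all recomputed alike. The sorting looks at the changing bonds and at which of them share an atom, at nothing beyond in the molecules; the members hold up to 10 non-hydrogen atoms.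

Now look at the two molecules. The first, `C[CH:3]=O`, is acetaldehyde: C3 is its aldehyde carbon, and it carries a methyl group, a double bond to oxygen and the hydrogen H3. The second, `C/[C:2](N)=[C:1](\C)N`, is an alkene: C1 and C2 are joined by its double bond, and each carries one methyl group and one amino group. Neither molecule bears a formal charge as drawn. At the saddle point the reacting atoms C1, C2, C3 and H3 form a ring of four atoms. The product, `C[C:3](=O)[C:2](C)(N)[CH:1](C)N`, is a ketone with a new carbon-carbon bond between the former aldehyde carbon and the former alkene: C3 now bears its methyl group, the oxygen and C2. C2 bears a methyl group, an amino group, C1 and C3, and C1 bears a methyl group, an amino group, C2 and the former H3.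

Barriers from the separated molecules, in electronic energy, in the gas phase, on geometries optimised at B3LYP-D3(BJ)/def2-SVP. 34.5 kcal/mol at B3LYP/def2-SVP, 26.9 kcal/mol at B3LYP-D3(BJ)/def2-SVP: this step's barrier moves by -7.6 kcal/mol between the two. That move has a median of -5.7 kcal/mol in its class (86 steps computed alike) and runs from -7.4 kcal/mol to -4.2 kcal/mol in eight of ten: this step lies under the lower end of that span. Take the barrier at B3LYP/def2-SVP of a next step computed alike and add the median of its class; the barrier at B3LYP-D3(BJ)/def2-SVP should lie within 1.7 kcal/mol of that: of the steps counted, eight of ten or more bear that out. With nothing added this step's barriers at B3LYP/def2-SVP and at B3LYP-D3(BJ)/def2-SVP lie 7.6 kcal/mol apart; once the median is added the distance is 1.9 kcal/mol (the sum: 28.8 kcal/mol): outside the allowance. This step belongs to the 86 steps counted.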